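The ring of atoms in which the bonds change at the saddle point of `COc1cccc([C@@H:6]([CH:5]=[CH2:9])[O:2][C:7]#[N:4])c1>>COc1cccc(/[CH:6]=[CH:5]/[CH2:9][N:4]=[C:7]=[O:2])c1` has six members: N4, C7, O2, C6, C5 and C9. These atoms can be traced along the reactant as drawn, an allylic cyanate. C6 is a stereocentre carrying a hydrogen, a benzene ring with a methoxy group meta to it, the oxygen O2 and the vinyl group made up of C5 and C9. O2 links C6 to C7, and C7 is the carbon of a cyano group whose nitrogen is N4. The reactant is therefore an open chain running from N4 through C7, O2, C6 and C5 to the terminal methylene carbon C9, and its two ends, N4 and C9, are the atoms that have to meet.

The product is an isocyanate. N4 is bonded to C9, C7 stands between N4 and O2 with a double bond to each, and O2 is a terminal oxygen bound to C7 alone. C6 is no longer a stereocentre: it carries the hydrogen and the benzene ring and is joined to C5 by a double bond, drawn trans. C9 is a methylene carbon between C5 and N4. The allyl unit of C6, C5 and C9 is thus attached at opposite ends on the two sides of the reaction: through C6 to oxygen in the reactant, through C9 to nitrogen in the product. The unit of O2, C7 and N4 likewise changes its point of attachment, from O2 to N4. No hydrogen moves, neither side bears a formal charge, and the benzene ring and the methoxy group keep all their bonds as drawn. Reactant and product are isomers, linked by one step with one saddle point.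

No structure was relaxed in a solvent: each number there rests on single points at the gas-phase geometries and is set against the gas phase; energies are electronic, at B3LYP-D3(BJ)/def2-SVP, the barrier counted from the minimum at the reactant end of the path; 0.5 kcal/mol or less counts as about the same. For this step the calculation finds a barrier of 9.3 kcal/mol in the gas phase. The conductor-like model lowers the barrier by 3.3 kcal/mol in acetonitrile and lowers it by 1.7 kcal/mol in toluene. SMD lowers the barrier by 4.0 kcal/mol in acetonitrile and lowers it by 2.2 kcal/mol in toluene. Between the conductor-like model and SMD the barrier differs most for acetonitrile: by 0.7 kcal/mol, SMD's being the lower. By charge is meant the IAO charge. The labelled atoms are the cyano nitrogen N4, the cyano carbon C7, the oxygen O2, the benzylic carbon C6 and the vinyl carbons C5 and C9; N4-C9 forms, O2-C6 breaks, C7-O2 and C6-C5 each rise to a double bond, N4-C7 drops from a triple to a double bond, and C5-C9 drops to a single bond. The labelled atoms bear about as much charge, whatever its sign, at the transition state as at the reactant end of the path. Of every 100 steps computed alike whose labelled atoms bear about as much charge, signs aside, at the transition state, acetonitrile in the conductor-like model lowers the barrier in 48, leaves it about the same in 35 and raises it in 17: this step is one of the 48 with the lower barrier; in SMD acetonitrile lowers this step's barrier.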